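`C/[N+:5]([O-:4])=[CH:8]/C1CC1.FC(F)(F)C[C:7]#[CH:1]>>C[N:5]1[O:4][CH:1]=[C:7](CC(F)(F)F)[C@H:8]1C1CC1`

`C/[N+:5]([O-:4])=[CH:8]/C1CC1.FC[C:7]#[CH:1]>>C[N:5]1[O:4][CH:1]=[C:7](CF)[C@@H:8]1C1CC1`

The pair shown is made of two reactions of a single class: each time, from left to right as drawn, a 1,3-dipolar cycloaddition of a nitrone to an alkyne.

A single change separates the two reactions: the methylene carbon on the alkyne carries a trifluoromethyl group in the trifluoromethyl member and a fluorine atom in the fluoro member. The left-hand side of each reaction holds two separate molecules. One is the nitrone, identical in both members, with a formal positive charge on N5, a formal negative charge on O4 and a double bond between N5 and C8. The other is a terminal alkyne with a triple bond between C7 and C1, where C1 bears a hydrogen and C7 bears the methylene carbon. The right-hand side holds one neutral molecule with a ring of five atoms, in the order N5, O4, C1, C7, C8. Two new bonds appear in both members: C8-C7 and O4-C1. C8-N5 drops to a single bond, and C7-C1 drops to a double bond. The two formal charges are gone. The changed group sits one atom away from C7 on both sides: the methylene carbon lies between the group and C7, on the alkyne at the left and on the ring at the right.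

Structures are not part of the comparison: reactants and products are the gas-phase ones in both media; the reaction energies compared are electronic ones, from the single level B3LYP-D3(BJ)/def2-SVP; either member's reaction energy is a difference between the separate, relaxed molecules of the two sides: right-hand side less left-hand side; which member has the lower, that is the more negative, reaction energy is said only for differences above 1.0 kcal/mol.

In the gas phase the reaction energy of the trifluoromethyl member is -51.8 kcal/mol and that of the fluoro member -52.7 kcal/mol: too close to call, the difference being 0.9 kcal/mol.

Taken in a conductor-like polarizable continuum model of acetonitrile, the reaction energy is -45.2 kcal/mol in the trifluoromethyl member's case and -46.4 kcal/mol in the fluoro member's; the difference comes to 1.2 kcal/mol, and the lower value belongs to the fluoro member.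

The difference, the fluoro member's reaction energy less the trifluoromethyl member's, is what a formal exchange would cost or give: the fluoro member's reaction forwards together with the trifluoromethyl member's backwards.

Putting the conductor-like model of acetonitrile in place of the gas phase shifts the trifluoromethyl member's reaction energy by +6.6 kcal/mol and the fluoro member's by +6.3 kcal/mol: the difference goes from -0.9 kcal/mol to -1.2 kcal/mol, a change of 0.3 kcal/mol.

Within the class (301 counted pairs from 307 reactions), one reaction energy shifts by 5.4 kcal/mol and a pair's difference by 0.4 kcal/mol (median sizes); in eight pairs out of ten the difference changes by 1.0 kcal/mol at most; of 193 pairs with a lower member in the gas phase, that member is still the lower in the conductor-like model of acetonitrile in 174, the other one in none, and the call is too close in 19; this pair is one of the pairs counted for the class.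

For one more pair from the class, the difference in the gas phase is kept as the estimate in the conductor-like model of acetonitrile, with 1.0 kcal/mol either way covering eight cases out of ten; of the 193 ranked pairs the ranking survives in 174; one reaction energy alone shifts by 5.4 kcal/mol in the median, at least double the 0.4 kcal/mol of a difference; the counts compare one setting with the other and give no verdict on the continuum model.

Carried over unchanged, this pair's difference would be off by 0.3 kcal/mol, within the 1.0 kcal/mol allowed; in the gas phase no lower member can be named, while in the conductor-like model of acetonitrile the fluoro member lies lower.

How often such an estimate holds was counted on some computed cases of the class; for further cases it may hold less often.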